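Note to self, the step as drawn: `CC(=O)OC[C:2](=[C:3]=[O:1])[C:7](C)=[O:10].CO[C:6]#[CH:5]>>CO[c:6]1[o:10][c:7](C)[c:2](COC(C)=O)[c:3](=[O:1])[cH:5]1`. On the ketene side, C2 is double-bonded to C3, and C3 is double-bonded to O1. C2 also carries the acetyl carbon C7, which has a methyl group and the carbonyl oxygen O10, and a methylene arm that ends in an acetate ester. On the alkyne side, C6 bears a methoxy group and C5 bears the terminal hydrogen. As drawn, from left to right, this step is a [4+2] cycloaddition of an alpha-oxoketene with an alkyne to a 4H-pyran-4-one. Two bonds form, O10-C6 and C3-C5. The product as drawn holds one six-membered ring.

Now the reasoning from the structures alone. The forecaster pictured C3 and O10 as the two ends of a four-atom unit. It reasoned that C3 would be the most electrophilic site of the ketene partner. It thought the methoxy group would make C5 nucleophilic and let C6 carry positive charge. Attack of C5 on C3 should then come first, with negative charge spreading onto O1 and O10. The forecaster expected O10-C6 to close afterwards and quench that charge, so C3-C5 should lead. It expected one transition state on a path in two stages, with a zwitterion-like stretch between them. The forecaster judged ketene and alkyne well matched, so the barrier should be low. The transition state should lie early, with C3-C5 partly formed and O10-C6 still long.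

Now the path itself. Unless something else is named, an energy here is an electronic energy at B3LYP-D3(BJ)/def2-SVP in the gas phase, and a barrier is counted from the complex of the two partners. By bond order is meant the Wiberg bond order in the IAO basis, by charge the IAO charge. C3-C5 and O10-C6 are the bonds to watch: 1% into the stretch of the path in which the bonds change, the electronic energy at B3LYP-D3(BJ)/def2-SVP in the gas phase stands at 9.2 kcal/mol above the complex of the two partners; O10-C6 is 2.74 Å long (bond order 0.01), C3-C5 is 2.41 Å long (0.11).

Where does the transition state lie? The transition state lies at 19% of the stretch of the path in which the bonds change. Position by bond order: the blind forecast that the transition state would be early holds: the two forming bonds have made 18% of their change in bond order at the transition state, on average: by that measure (under 40% early, over 60% late) it is early; where it lies on the way, in per cent of the stretch, is another measure.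

How high is the climb? The calculation gives a barrier in electronic energy above the complex of the two partners at ωB97M-V/def2-TZVP//B3LYP-D3(BJ)/def2-SVP in the gas phase that comes to 17.2 kcal/mol. Its second figure is a barrier in electronic energy above the complex of the two partners at B3LYP-D3(BJ)/def2-SVP in the gas phase that comes to 12.4 kcal/mol. The blind forecast of 10.0 kcal/mol for the barrier in electronic energy above the complex of the two partners at B3LYP-D3(BJ)/def2-SVP in the gas phase was 2.4 kcal/mol too low.

Do C3-C5 and O10-C6 change together or one after the other? The blind forecast that C3-C5 would change before O10-C6 along the path holds: along the path C3-C5 changes before O10-C6. In numbers, C3-C5 is half changed at 29% of the stretch of the path in which the bonds change, and O10-C6 is half changed at 69% of that stretch. On the shape of the path, the blind forecast that the path would run in two stages does not hold: along the path the bonds change in one stage.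

Back to O10-C6 and C3-C5 further on: 75% into the stretch of the path in which the bonds change, the electronic energy at B3LYP-D3(BJ)/def2-SVP in the gas phase stands at 15.9 kcal/mol below the complex of the two partners; O10-C6 is 1.83 Å long (bond order 0.64), C3-C5 is 1.50 Å long (0.97).

The point at 75% of that stretch is not the path's end: its energy stands 49.6 kcal/mol above the minimum at the product end of the path. The step comes with a reaction energy in electronic energy between the minima at the two ends of the path at B3LYP-D3(BJ)/def2-SVP in the gas phase that comes to -65.5 kcal/mol.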